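Start with what the drawing puts on the reacting atoms in `N[NH:8][CH3:2].N[CH:1]=[CH2:5]>>N[CH:1]([CH2:5][CH3:2])[NH:8]N`. A class here gathers steps in which the same bonds change; in this step a carbon-carbon bond forms, a carbon-nitrogen bond forms, a carbon-nitrogen bond breaks and a carbon-carbon double bond becomes a single bond; its fellow members are steps that start from two molecules, from a public data set, recomputed here. The class takes in which changing bonds share an atom and leaves out all else in a structure; in size the members go up to 10 non-hydrogen atoms.

What sits at those atoms? In methylhydrazine, `[CH3:2][NH:8]N`, N8 carries the methyl carbon C2, one hydrogen and an amino group. In vinylamine, `[CH2:5]=[CH:1]N`, C1 carries an amino group and one hydrogen, and it is doubly bonded to C5, the methylene end. Which bonds change, and between which atoms? C2-N8 breaks, and the methyl carbon C2 passes from nitrogen to carbon: C2-C5 forms. N8-C1 forms, joining the hydrazine nitrogen to the carbon with the amino group. C1-C5 drops to a single bond. Which atoms make up the saddle point's core? C2, N8, C1 and C5 form a ring of four atoms there. And what is new in the product, `[CH3:2][CH2:5][CH:1](N)[NH:8]N`? C1 now bears its amino group, N8 and an ethyl group made of C5 and C2, and N8 bears C1 in place of the methyl group.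

On geometries from B3LYP-D3(BJ)/def2-SVP throughout: electronic energies in the gas phase, with barriers from the separated molecules. This step's barrier is 79.5 kcal/mol at B3LYP/def2-SVP and 73.6 kcal/mol at B3LYP-D3(BJ)/def2-SVP: it moves by -5.9 kcal/mol. Among the 217 steps of its class computed alike the median move is -7.1 kcal/mol; between -9.3 kcal/mol and -5.9 kcal/mol lie eight of ten: this step lies at the upper edge of that span. Take the barrier at B3LYP/def2-SVP of a next step computed alike and add the median of its class; the barrier at B3LYP-D3(BJ)/def2-SVP should lie within 2.2 kcal/mol of that: in the class itself that held for eight of ten or more of the steps. Taken as it is, this step's barrier at B3LYP/def2-SVP misses the one at B3LYP-D3(BJ)/def2-SVP by 5.9 kcal/mol; the class's median added gives a sum of 72.4 kcal/mol, 1.2 kcal/mol away: within the allowance. This step is one of the 217 steps counted.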